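`CC[CH:6]=[N+:7]=[N-:1].CC(C)[C:9]#[CH:8]`

How much does the barrier of this ring closure move when the group on C9 changes from methoxymethyl to isopropyl, with everything else left alone?

The isopropyl member as drawn: `CC[CH:6]=[N+:7]=[N-:1].CC(C)[C:9]#[CH:8]>>CC[C@H:6]1[N:7]=[N:1][CH:8]=[C:9]1C(C)C`. The methoxymethyl member as drawn: `CC[CH:6]=[N+:7]=[N-:1].COC[C:9]#[CH:8]>>CC[C@H:6]1[N:7]=[N:1][CH:8]=[C:9]1COC`. Both start from the same diazo compound, `CC[CH:6]=[N+:7]=[N-:1]`. The alkyne partner is what differs: `CC(C)[C:9]#[CH:8]` in one member, `COC[C:9]#[CH:8]` in the other.

Reading the drawing: C6 bonds to C9 and N1 bonds to C8, two new bonds, and the atoms C6, N7, N1, C8 and C9 end up in a five-membered ring. C6-N7 drops to a single bond. C9-C8 starts as a triple bond and is drawn double in the product.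

The varied group hangs directly on C9, an atom that gains a bond in this step. None of the group's own bonds is drawn as changing. In the isopropyl member, the carbon attached to C9 bears two methyl groups. In the methoxymethyl member, it is a methylene joined to the ether oxygen. C8, at the other end of the alkyne, carries its hydrogen in both members.

Open points for these notes. Does the swap change the barrier, and in which direction? Does it reach C6-C9, the bond at the substituted carbon? Does it reach N1-C8, at the other end?

The energy convention comes in here: the level is ωB97M-V/def2-TZVP//B3LYP-D3(BJ)/def2-SVP in the gas phase, the energies are given in electronic energy and a barrier is counted from the separated molecules, unless something else is named. For this pair, going from the methoxymethyl member to the isopropyl member raises the barrier in electronic energy above the separated molecules at ωB97M-V/def2-TZVP//B3LYP-D3(BJ)/def2-SVP in the gas phase by 2.2 kcal/mol, from 13.6 kcal/mol to 15.8 kcal/mol.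

Now the two transition states, each in turn. In each member the reacting atoms form a ring of five atoms. The bond to ask about next is C6-C9, at the carbon that holds the varied group. Then comes N1-C8. For the progress of these bonds, by bond order is meant the Wiberg bond order in the IAO basis, at B3LYP-D3(BJ)/def2-SVP. Setting the two structures side by side, the two members are about the same in the C6-C9 distance, the N1-C8 distance, the mean share of their change in bond order that the two forming bonds have made and the synchronicity, all at the transition state. Along the path, the transition state is early in both members.

Where does each step end? Each finishes at the same ring with its group on C9, `CC[C@H]1N=NC=C1C(C)C` and `CC[C@H]1N=NC=C1COC`. For these products, the reaction energy in electronic energy between the separate, relaxed molecules of the two sides at ωB97M-V/def2-TZVP//B3LYP-D3(BJ)/def2-SVP in the gas phase for the methoxymethyl member, -60.3 kcal/mol, is lower than that for the isopropyl member, -59.1 kcal/mol.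

One more pair of barriers to keep next to the ones above: the barrier in electronic energy above the separated molecules at B3LYP-D3(BJ)/def2-SVP in the gas phase for the methoxymethyl member, 10.3 kcal/mol, is lower than that for the isopropyl member, 12.3 kcal/mol.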